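The ring of atoms in which the bonds change is where I start, and the step as drawn is `CC(=O)O/[CH:4]=[CH:1]/[CH:6]=[CH2:3].COC(=O)C[CH:5]=[O:7]>>COC(=O)C[C@H:5]1[C@H:4](OC(C)=O)[CH:1]=[CH:6][CH2:3][O:7]1`. As drawn, from left to right, this step is a hetero-Diels-Alder reaction of a diene with a heterodienophile. At the saddle point the reacting atoms form a ring of six: C4, C1, C6 and C3 from the diene `C=C/C=C/OC(C)=O`, C5 and O7 from the aldehyde `COC(=O)CC=O`. The shape of this transition state is exo.

In the drawing, C4 carries the acetoxy group and C5 carries the side chain with the methyl ester. Two bonds form, C4-C5 and C3-O7. C1-C6 rises to a double bond. C4-C1 drops to a single bond, C6-C3 drops to a single bond, and C5-O7 drops to a single bond. The product is `COC(=O)C[C@@H:5]1[O:7][CH2:3][CH:6]=[CH:1][C@H:4]1OC(C)=O`, with the acetoxy group on C4 and the ester side chain on C5.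

When I read a barrier in a paper, I want the level beside it. This saddle point and the minima on both sides were optimised at B3LYP-D3(BJ)/def2-SVP, and every other level here is a single point on those geometries. How far does each level stand from the geometry's own? How high is the barrier at each? And what does each give for the reaction energy? Unless the sentence names something else, read every energy as electronic energy at B3LYP-D3(BJ)/def2-SVP in the gas phase and every barrier as measured from the separated molecules.

Take the shifts, beginning with the level that keeps the basis set and swaps the functional. In electronic energy in the gas phase, the change from B3LYP-D3(BJ)/def2-SVP to PBE0-D3(BJ)/def2-SVP//B3LYP-D3(BJ)/def2-SVP moves the barrier, counted from the separated molecules, by 0.8 kcal/mol: the two values count as about the same. Next come the two levels that share one functional and differ in basis set. In electronic energy in the gas phase, the change from B3LYP-D3(BJ)/def2-SVP to M06-2X/6-31G(d)//B3LYP-D3(BJ)/def2-SVP raises the barrier, counted from the separated molecules, by 1.9 kcal/mol. In electronic energy in the gas phase, the change from B3LYP-D3(BJ)/def2-SVP to M06-2X/6-311+G(d,p)//B3LYP-D3(BJ)/def2-SVP raises the barrier, counted from the separated molecules, by 5.2 kcal/mol. One level remains, with its own functional and its own basis set. In electronic energy in the gas phase, the change from B3LYP-D3(BJ)/def2-SVP to ωB97X-D/def2-TZVP//B3LYP-D3(BJ)/def2-SVP raises the barrier, counted from the separated molecules, by 9.9 kcal/mol.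

Now the barriers themselves, in the same order. The starting value is a 17.5 kcal/mol barrier above the separated molecules, in electronic energy at B3LYP-D3(BJ)/def2-SVP in the gas phase. Beside it stands a 16.7 kcal/mol barrier above the separated molecules, in electronic energy at PBE0-D3(BJ)/def2-SVP//B3LYP-D3(BJ)/def2-SVP in the gas phase. The next entry is a 19.4 kcal/mol barrier above the separated molecules, in electronic energy at M06-2X/6-31G(d)//B3LYP-D3(BJ)/def2-SVP in the gas phase. Then the calculation has a 22.7 kcal/mol barrier above the separated molecules, in electronic energy at M06-2X/6-311+G(d,p)//B3LYP-D3(BJ)/def2-SVP in the gas phase. The series closes with a 27.4 kcal/mol barrier above the separated molecules, in electronic energy at ωB97X-D/def2-TZVP//B3LYP-D3(BJ)/def2-SVP in the gas phase.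

The reaction energies remain, taken in that order as well. The calculation starts from a -29.2 kcal/mol reaction energy between the separate, relaxed molecules of the two sides, in electronic energy at B3LYP-D3(BJ)/def2-SVP in the gas phase. Beside it stands a -36.5 kcal/mol reaction energy between the separate, relaxed molecules of the two sides, in electronic energy at PBE0-D3(BJ)/def2-SVP//B3LYP-D3(BJ)/def2-SVP in the gas phase. The next entry is a -36.5 kcal/mol reaction energy between the separate, relaxed molecules of the two sides, in electronic energy at M06-2X/6-31G(d)//B3LYP-D3(BJ)/def2-SVP in the gas phase. Then comes a -31.6 kcal/mol reaction energy between the separate, relaxed molecules of the two sides, in electronic energy at M06-2X/6-311+G(d,p)//B3LYP-D3(BJ)/def2-SVP in the gas phase. The series closes with a -26.7 kcal/mol reaction energy between the separate, relaxed molecules of the two sides, in electronic energy at ωB97X-D/def2-TZVP//B3LYP-D3(BJ)/def2-SVP in the gas phase.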